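`C=C/[CH:2]=[CH:7]\[CH:4]=[CH:6]/[CH2:5]COC`

Read from the left, this open chain carries a vinyl group on C2 and a methoxymethyl group on C5: `C=C/[CH:2]=[CH:7]\[CH:4]=[CH:6]/[CH2:5]COC>>C=C[CH2:2]/[CH:7]=[CH:4]\[CH:6]=[CH:5]\COC`. The step drawn here, read from left to right, is a [1,5]-sigmatropic hydrogen shift.

The reactant is an open-chain triene with an ether at one end. Its three carbon-carbon double bonds stand in a row, each joined to the next by a single bond: the vinyl group, then the double bond between C2 and C7, then the one between C4 and C6. Both of these inner double bonds are drawn cis. C2 bears one hydrogen and the vinyl group. C5 stands beside C6 and is a methylene carbon: it bears H5, a second hydrogen and the methoxymethyl group, whose oxygen lies one carbon away from C5. The vinyl group and the methoxymethyl group take part in none of the bonds that change.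

In this step the H5-C5 bond breaks and the H5-C2 bond forms, which carries H5 from one end of the five-carbon stretch C5, C6, C4, C7, C2 to the other. Along that stretch, C5-C6 rises to a double bond and C4-C7 rises to a double bond, while C6-C4 drops to a single bond and C7-C2 drops to a single bond.

New in the product is a methylene carbon at C2, bearing H5, one other hydrogen and the vinyl group, which now stands apart from a diene running C7, C4, C6, C5. C5 now holds one hydrogen and the methoxymethyl group. The new double bond at C4-C7 is drawn cis, the one at C5-C6 trans.

On geometries from B3LYP-D3(BJ)/def2-SVP throughout: electronic energies in the gas phase, with barriers from the reactant at its lowest located minimum. At B3LYP-D3(BJ)/def2-SVP this step's barrier is 38.3 kcal/mol, at ωB97M-V/def2-TZVP 40.6 kcal/mol: a move by +2.3 kcal/mol. For that change the class's median is +3.3 kcal/mol over 502 steps computed alike; eight of ten lie between +0.8 kcal/mol and +4.5 kcal/mol; this step lies inside that span. In eight of ten or more of these steps the class's median, added to the barrier at B3LYP-D3(BJ)/def2-SVP, gave the barrier at ωB97M-V/def2-TZVP to within 2.5 kcal/mol: on a next step of the class computed alike allow for that much. For this step too the sum came within the allowance: 41.6 kcal/mol, 1.0 kcal/mol from its barrier at ωB97M-V/def2-TZVP.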